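Which bonds change in the step from bromoketene and a cyano-substituted benzaldehyde to the product, and how high is the barrier of that step? In `O=[C:9]=[CH:7]Br.N#Cc1cccc([CH:3]=[O:5])c1>>N#Cc1cccc([C@@H:3]2[C@H:7](Br)[C:9](=O)[O:5]2)c1`, C7 of the ketene carries one bromine atom and one hydrogen atom and stands next to C9, while C3 of the aldehyde carries one hydrogen atom and a benzene ring. The step drawn here, read from left to right, is a [2+2] cycloaddition of a ketene with a carbonyl compound to a beta-lactone.

The ketene is a chain of C7, C9 and a terminal oxygen atom, with a double bond from C7 to C9 and a double bond from C9 to that oxygen. C9 bears nothing beyond these two double bonds. In the aldehyde, C3 is doubly bonded to O5, and the benzene ring holds a cyano group in the meta position relative to C3. The ring and the cyano group carry no labels, and both are drawn unchanged on the two sides of the arrow.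

Two bonds form. C7-C3 is a new bond between the brominated ketene carbon and the aldehyde carbon. C9-O5 is a new bond between the oxygen-bearing ketene carbon and the aldehyde oxygen. C7-C9 drops to a single bond, and C3-O5 drops to a single bond. The product holds a new four-membered ring of C3, C7, C9 and O5, in which C3 bears hydrogen and the benzene ring, C7 bears hydrogen and bromine, and C9 bears the carbonyl oxygen. C3 and C7 are drawn as stereocentres with a defined configuration.

Both barriers count from the separated molecules, at B3LYP-D3(BJ)/def2-SVP, with geometries and harmonic frequencies of that level, as ideal gases at 298.15 K and 1 atm each; in this class two molecules meet at the saddle point. Added here are the changes in zero-point energy and thermal enthalpy and the entropy term, which is minus the temperature times the change in entropy. 14.5 kcal/mol in electronic energy, 28.3 kcal/mol in free energy: a correction of +13.8 kcal/mol. Two molecules become one unit at the saddle point, so free motion turns into vibration: the entropy term alone comes to +13.1 kcal/mol. In the 380 reactions counted for this class the median correction is +14.2 kcal/mol, four in five from +13.6 kcal/mol to +15.1 kcal/mol; here it lies inside that range. Among these reactions a correction of +14.2 kcal/mol brought the electronic barrier to the one in free energy, within a margin of 0.9 kcal/mol, in at least four cases in five. Here: 14.5 kcal/mol plus 14.2 kcal/mol makes 28.7 kcal/mol, against 28.3 kcal/mol computed: 0.4 kcal/mol apart, inside the margin.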